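`[H]/[N:6]=[CH:3]/[C:5](C(=O)O)([NH2:7])[CH2:1]C`

The bonds of this step change in a ring of six reacting atoms at the saddle point, C1, C3, N6, H7, N7 and C5, and each of them except the hydrogen carries its label in the reaction as drawn: `[H]/[N:6]=[CH:3]/[C:5](C(=O)O)([NH2:7])[CH2:1]C>>[H]/[N:7]=[C:5](\C(=O)O)[CH:3]([NH2:6])[CH2:1]C`. Sorted by what happens to the bonds, this step stands with steps that start from one molecule, from two public data sets, recomputed at one level, in which likewise a carbon-carbon bond forms, a hydrogen-nitrogen bond forms, a carbon-carbon bond breaks, a hydrogen-nitrogen bond breaks, a carbon-nitrogen single bond becomes a double bond and a carbon-nitrogen double bond becomes a single bond. Membership goes by the changing bonds and by which of them share an atom, not by what else the molecule bears; the largest member has 10 non-hydrogen atoms.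

The reactant `[H]/[N:6]=[CH:3]/[C:5]([NH2:7])([CH2:1]C)C(=O)O` is an amino acid whose alpha carbon is C5. C5 carries four groups: the carboxylic acid group, the amino group on N7, an ethyl group attached through its methylene carbon C1, and C3, the carbon of an imine. C3 bears one hydrogen and a double bond to N6, and N6 bears one hydrogen of its own. C1 bears two hydrogens and the methyl end of the ethyl group. N7 has two hydrogens, and one of them is H7.

The ethyl group changes carbon: C1-C5 breaks and C3-C1 forms. In the same step the two nitrogens exchange H7: N7-H7 breaks and N6-H7 forms. C5-N7 rises to a double bond and C3-N6 drops to a single bond.

In the product `[H]/[N:7]=[C:5](\C(=O)O)[CH:3]([NH2:6])[CH2:1]C` the imine stands on C5, which now bears the carboxylic acid group and a double bond to N7, with one hydrogen on N7. C3 now bears the ethyl group, an amino group on N6 and one hydrogen.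

Measured from the minimum at the reactant end of the path, the two barriers share one level, B3LYP-D3(BJ)/def2-SVP, which also gave geometries and harmonic frequencies; the gas counts as ideal, 1 atm, 298.15 K; in this class one molecule passes through the saddle point. To reach a free energy of activation the electronic barrier is corrected for zero-point energy, for thermal enthalpy and, through minus the temperature times its change, for entropy. In free energy the barrier of this step reads 48.8 kcal/mol, in electronic energy 51.1 kcal/mol: they differ by the correction, -2.3 kcal/mol. In the 39 steps counted for this class the median correction is -3.1 kcal/mol, four in five from -4.5 kcal/mol to -2.0 kcal/mol; this step's correction lies inside that range. To estimate a further step of this class, take 3.1 kcal/mol off its electronic barrier and expect to be within 1.4 kcal/mol, as for at least four in five counted steps. Here: 48.0 kcal/mol with the median correction, 48.8 kcal/mol by the calculation: 0.8 kcal/mol apart, inside the margin.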